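Look first at what sits on the reacting atoms in `[CH2:2]=[S+:6][O-:4].O=C(C1CC1)[CH:5]=[CH2:8]>>O=C(C1CC1)[C@H:5]1[CH2:2][S:6][O:4][CH2:8]1`. C5 carries the ketone carbonyl, whose other side holds a cyclopropyl ring. C8, at the end of the alkene, carries only hydrogens. On the sulfine side, C2 also carries only hydrogens and is joined to S6, which also carries O4. Two new bonds are drawn, C2-C5 and O4-C8, closing a ring of five atoms: C5, C2, S6, O4 and C8.

As drawn, from left to right, this step is a 1,3-dipolar cycloaddition of a sulfine (a thiocarbonyl oxide) to an alkene.

The forecaster reasoned that the carbonyl would polarize the alkene and leave C8 the electron-poor end. It also reasoned that the largest filled-orbital amplitude of the sulfine would sit on carbon. The natural pairing would then send C2 toward C8. The forecaster thought that joining C2 to C5 would fight that polarization. The mismatch should push the barrier up, while the reactive dipole and the activated alkene partner should pull it down. For the overall energy, the forecaster reasoned that two pi bonds, one of them a weak carbon-sulfur double bond, would be traded for two sigma bonds. It expected the step to run downhill, with the lost conjugation of the carbonyl trimming the gain.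

Now for the numbers. Barriers are counted from the separated molecules; unless something else is named they are given in electronic energy, in the gas phase, at ωB97M-V/def2-TZVP//B3LYP-D3(BJ)/def2-SVP. At the saddle point the reacting atoms form a ring of five in an endo arrangement, with the ketone carbonyl s-cis to the C5-C8 double bond. The calculation gives a barrier of 15.5 kcal/mol in electronic energy above the separated molecules at ωB97M-V/def2-TZVP//B3LYP-D3(BJ)/def2-SVP in the gas phase. The blind forecast of 14.0 kcal/mol for the barrier in electronic energy above the separated molecules at ωB97M-V/def2-TZVP//B3LYP-D3(BJ)/def2-SVP in the gas phase came out 1.5 kcal/mol too low, which counts as a hit.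

That figure is bare electronic energy, and other kinds of energy can be quoted for the same saddle point. Zero-point motion comes in with a barrier of 17.2 kcal/mol in electronic energy with zero-point energy above the separated molecules at ωB97M-V/def2-TZVP//B3LYP-D3(BJ)/def2-SVP in the gas phase. The next stop is a barrier of 16.4 kcal/mol in enthalpy above the separated molecules at ωB97M-V/def2-TZVP//B3LYP-D3(BJ)/def2-SVP in the gas phase. The activation quantity that governs the rate of a step weighs both heat and entropy in going from the starting molecules to the saddle point. Here the first value to read is a barrier of 29.9 kcal/mol in free energy (harmonic, 1 atm) above the separated molecules at ωB97M-V/def2-TZVP//B3LYP-D3(BJ)/def2-SVP in the gas phase. A different treatment of the low modes brings a barrier of 30.3 kcal/mol in free energy (low modes after Grimme, 1 atm) above the separated molecules at ωB97M-V/def2-TZVP//B3LYP-D3(BJ)/def2-SVP in the gas phase. A change of standard state brings a barrier of 28.0 kcal/mol in free energy (harmonic, 1 M) above the separated molecules at ωB97M-V/def2-TZVP//B3LYP-D3(BJ)/def2-SVP in the gas phase. With both changes in place, the figure is a barrier of 28.4 kcal/mol in free energy (low modes after Grimme, 1 M) above the separated molecules at ωB97M-V/def2-TZVP//B3LYP-D3(BJ)/def2-SVP in the gas phase.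

Next, keep the structures and swap the method. On the geometries optimised at B3LYP-D3(BJ)/def2-SVP, the saddle point's and those of the minima on both sides, the barrier in electronic energy above the separated molecules in the gas phase comes to 4.5 kcal/mol at B3LYP-D3(BJ)/def2-SVP, 12.9 kcal/mol at B3LYP/6-31G(d), 12.5 kcal/mol at ωB97X-D/6-311+G(d,p), 18.3 kcal/mol at ωB97X-D/def2-TZVP and 15.5 kcal/mol at ωB97M-V/def2-TZVP. Taking the methods one at a time, going from B3LYP-D3(BJ)/def2-SVP to B3LYP/6-31G(d)//B3LYP-D3(BJ)/def2-SVP, in electronic energy in the gas phase, raises the barrier, counted from the separated molecules, by 8.4 kcal/mol. Next, going from B3LYP-D3(BJ)/def2-SVP to ωB97X-D/6-311+G(d,p)//B3LYP-D3(BJ)/def2-SVP, in electronic energy in the gas phase, raises the barrier, counted from the separated molecules, by 8.0 kcal/mol. Finally, going from B3LYP-D3(BJ)/def2-SVP to ωB97X-D/def2-TZVP//B3LYP-D3(BJ)/def2-SVP, in electronic energy in the gas phase, raises the barrier, counted from the separated molecules, by 13.8 kcal/mol.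

The step ends at the ring product. The path closes with a reaction energy in electronic energy between the separate, relaxed molecules of the two sides at ωB97M-V/def2-TZVP//B3LYP-D3(BJ)/def2-SVP in the gas phase that comes to -35.2 kcal/mol. The blind forecast of -36.0 kcal/mol for the reaction energy in electronic energy between the separate, relaxed molecules of the two sides at ωB97M-V/def2-TZVP//B3LYP-D3(BJ)/def2-SVP in the gas phase came out 0.8 kcal/mol too low, which counts as a hit. The calculation also holds a reaction energy in electronic energy between the minima at the two ends of the path at ωB97M-V/def2-TZVP//B3LYP-D3(BJ)/def2-SVP in the gas phase that comes to -30.1 kcal/mol. Beside it stands a reaction energy in electronic energy between the minima at the two ends of the path at B3LYP-D3(BJ)/def2-SVP in the gas phase that comes to -35.8 kcal/mol.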